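Both reactions start from the same partner, `C=[O+][O-]`, and the alkene alone differs. In one reaction, `[CH2:4]=[O+:9][O-:2].CN(C)C(=O)[CH:8]=[CH2:3]>>CN(C)C(=O)[C@H:8]1[O:2][O:9][CH2:4][CH2:3]1`, C8 bears the dimethylcarbamoyl group, with its carbonyl carbon bonded straight to C8. In the other, `[CH2:4]=[O+:9][O-:2].Brc1ccc([CH:8]=[CH2:3])cc1>>Brc1ccc([C@H:8]2[O:2][O:9][CH2:4][CH2:3]2)cc1`, C8 bears the 4-bromophenyl group, with a ring carbon bonded to C8 and the bromine on the ring carbon opposite. C3 is a methylene end in both.

Reading across the arrow, O2 ends up on C8 and C4 ends up on C3. Two bonds form, O2-C8 and C4-C3. The varied group stands on C8, an atom that gains a bond, and next to C3, the atom at the other new bond. Two questions open here. What does the exchange do to the barrier? And what happens to each new bond at the transition state?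

The barrier comes now. Energies need a convention: the level is ωB97M-V/def2-TZVP//B3LYP-D3(BJ)/def2-SVP in the gas phase and the energies are given in electronic energy, unless something else is named; a barrier is counted from the separated molecules. The calculation finds that from the dimethylcarbamoyl member to the 4-bromophenyl member the barrier in electronic energy above the separated molecules at ωB97M-V/def2-TZVP//B3LYP-D3(BJ)/def2-SVP in the gas phase goes up by 3.6 kcal/mol, from -7.4 kcal/mol to -3.8 kcal/mol. A second pair of barriers stands beside this one: the barrier in electronic energy above the separated molecules at B3LYP-D3(BJ)/def2-SVP in the gas phase for the 4-bromophenyl member, -6.6 kcal/mol, is higher than that for the dimethylcarbamoyl member, -10.1 kcal/mol.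

The transition states are next, beginning at the atom that carries the group. How long is O2-C8 in each member? O2-C8 at the transition state of the dimethylcarbamoyl member, 2.49 Å, is shorter than that bond at the transition state of the 4-bromophenyl member, 2.55 Å.

C4-C3 is the new bond one atom away from the group. How long is that one? The saddle points show C4-C3 measuring 2.48 Å at the transition state of the dimethylcarbamoyl member and C4-C3 measuring 2.51 Å at the transition state of the 4-bromophenyl member.

Lengths alone leave open how evenly the two new bonds have progressed. By bond order is meant the Wiberg bond order in the IAO basis, at B3LYP-D3(BJ)/def2-SVP. How do the members compare on that score? The two members are about the same in the share of its change in bond order that C4-C3 has made and the share of its change in bond order that O2-C8 has made, all at the transition state.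

Where on the path do these saddle points stand? The transition state is early in both members.

Where does the step end? C4-O9 drops to a single bond, C3-C8 drops to a single bond, and C8, O2, O9, C4 and C3 close the ring of `CN(C)C(=O)[C@@H]1CCOO1` and `Brc1ccc([C@@H]2CCOO2)cc1`. In the calculation, the reaction energy in electronic energy between the separate, relaxed molecules of the two sides at ωB97M-V/def2-TZVP//B3LYP-D3(BJ)/def2-SVP in the gas phase for the dimethylcarbamoyl member, -72.0 kcal/mol, is lower than that for the 4-bromophenyl member, -70.1 kcal/mol.

Does the O2-C8 distance at the transition state go along with the barrier here?

In this pair the lower barrier in electronic energy above the separated molecules at ωB97M-V/def2-TZVP//B3LYP-D3(BJ)/def2-SVP in the gas phase goes with the shorter O2-C8 distance at the transition state.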